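What barrier, what lengths for the two changing bonds and what position of the transition state on the path belong to the step `COC(=O)[C:2]([CH2:9][C@H:4](F)[CH:8]=[CH2:1])=[CH2:6]>>COC(=O)[C:2](=[CH2:9])[CH2:6][CH2:1]/[CH:8]=[CH:4]\F`?

The forecaster thought of one concerted shift, with no intermediate on the way. The step drawn here, read from left to right, is a Cope rearrangement. Reading the drawing gives the chain along which the shift runs: C1, C8, C4, C9, C2 and C6, six atoms in a row, with a double bond at each end. C4 carries the fluorine and C2 carries the ester group. C1-C6 forms and C4-C9 breaks. C8-C4 and C9-C2 each rise to a double bond, and C1-C8 and C2-C6 each drop to a single bond. In the product the fluorine therefore stands on a double bond, and the ester group stands on C2, now doubly bonded to C9.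

The forecaster reasoned that the central carbon of a three-carbon half would build up the most unpaired, delocalized character at the transition state. It reasoned that the ester group on C2 stood exactly there, so a conjugating, electron-accepting group should stabilize the transition structure. The forecaster judged that the fluorine on C4 would do little for the delocalized ring, so its net effect on the barrier should be small. It argued that fluorine would polarize C4 and slightly weaken C4-C9, which should make the breaking bond stretch a bit further than the forming bond. The forecaster reasoned that the product would swap a terminal vinyl group for a disubstituted double bond bearing fluorine and would keep the conjugated ester. The step should therefore be modestly downhill, and the transition state should sit near the middle of the path. The forecaster concluded that the barrier would lie somewhat below that of a bare chain. It expected C4-C9 to be slightly longer than C1-C6 at the transition state, and it expected a central transition state.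

Now the height of the step. Unless something else is named, an energy here is an electronic energy at PBE0-D3(BJ)/def2-TZVP on geometries from B3LYP-D3(BJ)/def2-SVP in the gas phase and a barrier is counted from the reactant at its lowest located minimum. The climb comes out as a barrier that comes to 28.1 kcal/mol in electronic energy above the reactant at its lowest located minimum at PBE0-D3(BJ)/def2-TZVP//B3LYP-D3(BJ)/def2-SVP in the gas phase. The blind forecast of 30.0 kcal/mol for the barrier in electronic energy above the reactant at its lowest located minimum at PBE0-D3(BJ)/def2-TZVP//B3LYP-D3(BJ)/def2-SVP in the gas phase came out 1.9 kcal/mol too high, which counts as a hit.

The geometry comes next, beginning with the bond that forms. The optimised structure has C1-C6 measuring 1.55 Å at the product end of the path and C1-C6 measuring 1.81 Å at the transition state. The forecast of 2.10 Å for C1-C6 came out 0.29 Å too long.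

For the bond that breaks, the path runs from C4-C9 measuring 1.54 Å at the reactant end of the path to C4-C9 measuring 1.82 Å at the transition state. The forecast of 2.18 Å for C4-C9 came out 0.36 Å too long.

The last question concerns the position of the transition state. Bond orders are Wiberg bond orders in the IAO basis and charges are IAO charges, at B3LYP-D3(BJ)/def2-SVP. The bonds that form and break appear as C1-C6 with a bond order of 0.65 at the transition state and C4-C9 with a bond order of 0.63. The three-carbon unit that carries the fluorine shows C8-C4 with a bond order of 1.31 and C1-C8 with a bond order of 1.32. The unit that carries the ester group shows C9-C2 with a bond order of 1.29 and C2-C6 with a bond order of 1.28. In terms of progress, C1-C6 has covered 67% of the way to its product bond order, and C4-C9 has covered 35% of the way to its product bond order. At the transition state, C1-C6 is further along than C4-C9. The two forming and breaking bonds have made 51% of their change in bond order on average at the transition state. The blind forecast that the transition state would be central holds: the transition state is central.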